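`O=[C:6]=[CH:1]Br.FC(F)[CH:2]=[O:8]>>O=[C:6]1[C@H:1](Br)[C@@H:2](C(F)F)[O:8]1`

`O=[C:6]=[CH:1]Br.Fc1cc(F)cc([CH:2]=[O:8])c1>>O=[C:6]1[C@@H:1](Br)[C@H:2](c2cc(F)cc(F)c2)[O:8]1`

Each of the two reactions drawn here, read from left to right, is a [2+2] cycloaddition of a ketene with a carbonyl compound to a beta-lactone.

Both reactions share one partner, the bromoketene `O=[C:6]=[CH:1]Br`, in which C6 carries the ketene oxygen and a double bond to C1, and C1 carries bromine and one hydrogen. The other partner in each is an aldehyde with a double bond between C2 and O8 and one hydrogen on C2: `FC(F)[CH:2]=[O:8]` in the difluoromethyl member, `Fc1cc(F)cc([CH:2]=[O:8])c1` in the 3,5-difluorophenyl member. In both, two bonds form, C1-C2 and C6-O8. C1-C6 drops to a single bond, and C2-O8 drops to a single bond. The one group that is changed stands on C2, an atom that gains a bond. In the difluoromethyl member it is a carbon bearing two fluorines and one hydrogen. In the 3,5-difluorophenyl member it is a benzene ring joined to C2 through one ring carbon, with fluorines on both positions meta to that carbon. Each product is a beta-lactone with a four-membered ring. Its ring atoms run C6, C1, C2, O8, and C6 keeps its exocyclic oxygen as a carbonyl group. Bromine stands on C1 and the changed group on C2, and both carbons are stereocentres with configurations as drawn.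

One set of geometries, from the gas phase, serves both media; a gap is called only where it is larger than 1.0 kcal/mol; the numbers compared are electronic energies at B3LYP-D3(BJ)/def2-SVP; the zero of both barriers is the separated molecules.

For the difluoromethyl member the barrier in the gas phase is 13.2 kcal/mol, for the 3,5-difluorophenyl member it is 11.6 kcal/mol; the gap is 1.6 kcal/mol, and the lower barrier is the 3,5-difluorophenyl member's.

The difluoromethyl member's barrier stands at 13.7 kcal/mol and the 3,5-difluorophenyl member's at 9.4 kcal/mol in a conductor-like polarizable continuum model of acetonitrile; the gap is 4.3 kcal/mol, and the lower barrier is the 3,5-difluorophenyl member's.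

The barriers move by +0.5 kcal/mol for the difluoromethyl member and by -2.2 kcal/mol for the 3,5-difluorophenyl member between the gas phase and the conductor-like model of acetonitrile: the gap (the 3,5-difluorophenyl member's barrier less the difluoromethyl member's) goes from -1.6 kcal/mol to -4.3 kcal/mol and so moves by 2.7 kcal/mol.

Across 455 counted pairs of 355 reactions in this class, the median size of a barrier's move is 0.9 kcal/mol, that of a gap's move 0.7 kcal/mol; 1.5 kcal/mol or less is the move of eight gaps in ten; the order that is called in the gas phase, in 332 pairs, stands in the conductor-like model of acetonitrile in 306, is turned round in 5 and is too close to call in 21; this pair is one of those counted.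

As for a further pair of this class, the gap in the gas phase stands for the gap in the conductor-like model of acetonitrile, give or take 1.5 kcal/mol in eight cases of ten; a barrier by itself moves by 0.9 kcal/mol in the median, more than a gap (0.7 kcal/mol) but less than twice as far; how true the continuum model is lies outside these numbers.

The gap of this pair moves by 2.7 kcal/mol, which lies beyond the 1.5 kcal/mol that covers eight cases of ten; and the order stands: the lower barrier is the 3,5-difluorophenyl member's in the gas phase and in the conductor-like model of acetonitrile.

How often such an estimate holds was counted on some computed cases of the class; for further cases it may hold less often.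

On the same geometries the more reliable ωB97M-V/def2-TZVP gives gas-phase barriers of 17.3 kcal/mol for the difluoromethyl member and 18.4 kcal/mol for the 3,5-difluorophenyl member. By those values the difluoromethyl member has the lower barrier, the reverse of the order found above.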